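On seeing the two structures, the forecaster thought of a ring closure in which both new bonds would form at one saddle point. What is actually drawn? The reaction is `C=CC[N+:6](=[CH2:4])[O-:2].C=CC[CH:5]=[CH2:1]>>C=CC[N:6]1[CH2:4][CH2:1][C@H:5](CC=C)[O:2]1`, and partner A is `C=CC[N+:6](=[CH2:4])[O-:2]`, which bears O2, C4 and N6, and partner B is `C=CC[CH:5]=[CH2:1]`, which bears C1 and C5. In the product, C4, C1, C5, O2 and N6 sit in a five-membered ring. The bonds C4-C1 and O2-C5 are new bonds. Each partner also carries an allyl group that takes no part in the drawn change.

How would somebody without a computer go on from there? The forecaster mistook the carbon end of partner A for the more nucleophilic end, which in a nitrone such as this is the oxygen. It reasoned that C1 should be the more accessible carbon of the reacting double bond of partner B. The carbon-carbon contact was therefore expected to be the tighter one, and the oxygen was expected to reach toward C5 from a greater distance. For the barrier, the forecaster argued that a saturated methylene group would cut each remote double bond off from the reacting atoms. It reasoned that neither partner should then gain any electronic help from its allyl group. The forecaster expected the barrier to lie in the usual range for an unactivated addition of this kind. For the look of the saddle point, the forecaster pictured two bonds still stretched, with both partners already bent out of their resting shapes. A central transition state was what it guessed.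

What has to be known before anything else? Whether there is one saddle point to speak of at all. In the calculation, the path has a single stage, and the reacting atoms form a ring of five atoms in an endo arrangement.

How close are the carbon atoms there? The optimised saddle point has a C4-C1 distance of 2.18 Å at the transition state. On that distance, the forecast of 2.18 Å for C4-C1 came out exactly right, which counts as a hit.

And the oxygen contact? The same structure shows an O2-C5 distance of 2.17 Å. The forecast of 2.35 Å for O2-C5 came out 0.18 Å too long.

Lengths alone do not tell how much bonding has been built, so a measure of bonding is needed; bond orders are Wiberg bond orders in the IAO basis and charges are IAO charges, at B3LYP-D3(BJ)/def2-SVP. By that measure, C4-C1 has covered 40% of the way to its product bond order at the transition state, and O2-C5 has covered 33% of the way to its product bond order. What of the two combined? On average the two forming bonds stand at 37% of their change in bond order. Where on the path does that place the saddle point? Concerning its position, the blind forecast that the transition state would be central does not hold: this is an early transition state.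

What does reaching this geometry cost? An energy needs its convention stated: energies are given in electronic energy at ωB97M-V/def2-TZVP//B3LYP-D3(BJ)/def2-SVP in the gas phase, unless something else is named, and a barrier is counted from the separated molecules. The cost can be split between bending the partners and letting them interact. In that split, the 13.8 kcal/mol of electronic energy to distort partner A, the 8.5 kcal/mol of electronic energy to distort partner B and the electronic interaction energy of -15.2 kcal/mol between them add up to the barrier of 7.1 kcal/mol in electronic energy above the separated molecules at B3LYP-D3(BJ)/def2-SVP in the gas phase.

How much does the answer depend on the method? A single number hides that question, and the same geometries were therefore evaluated with several methods. On the geometries optimised at B3LYP-D3(BJ)/def2-SVP, the saddle point's and those of the minima on both sides, the barrier in electronic energy above the separated molecules in the gas phase comes to 7.1 kcal/mol at B3LYP-D3(BJ)/def2-SVP, 13.9 kcal/mol at B3LYP/6-31G(d), 6.6 kcal/mol at B3LYP-D3(BJ)/6-31G(d), 13.9 kcal/mol at ωB97X-D/def2-TZVP and 12.6 kcal/mol at ωB97M-V/def2-TZVP.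

Which of these is the one the guess was aimed at? The computed climb to hold against it is a barrier of 12.6 kcal/mol in electronic energy above the separated molecules at ωB97M-V/def2-TZVP//B3LYP-D3(BJ)/def2-SVP in the gas phase. Against this value, the blind forecast of 17.5 kcal/mol for the barrier in electronic energy above the separated molecules at ωB97M-V/def2-TZVP//B3LYP-D3(BJ)/def2-SVP in the gas phase came out 4.9 kcal/mol too high.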